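The bonds to be made and broken can be read from the drawn reaction `COC[S:2]C.Fc1ccc([C:4](=[O:6])[O:1][OH:8])cc1>>COC[S@@:2](C)=[O:8].Fc1ccc([C:4]([OH:6])=[O:1])cc1`: S2-O8 and H8-O6 form, and O8-H8 and O8-O1 break. The step drawn here, read from left to right, is an oxidation of a sulfide or thiophene at sulfur by a peracid. In `COC[S:2]C` the sulfur S2 carries a methyl group and a methoxymethyl group. In `[O:6]=[C:4]([O:1][OH:8])c1ccc(F)cc1` the peroxy chain runs from C4 through O1 to O8, and O8 bears H8, while O6 is the carbonyl oxygen on C4. The drawn products place O8 on S2 in `COC[S@@:2](C)=[O:8]` and the former H8 on O6 in `[O:1]=[C:4]([OH:6])c1ccc(F)cc1`. On the acid side, C4-O6 drops to a single bond and O1-C4 rises to a double bond, with O1 as the new carbonyl oxygen.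

The saddle point and the minima on both sides of it were optimised at B3LYP-D3(BJ)/def2-SVP in the gas phase; each of the other levels named below is a single point on those geometries. Two questions stand open. How high is the barrier to this exchange of bonds? How far does that number differ from one level to another? The level is B3LYP-D3(BJ)/def2-SVP in the gas phase and the energies are given in electronic energy, unless something else is named; a barrier is counted from the separated molecules.

The shifts come first, and the basis set is the place to begin: in electronic energy in the gas phase, the change from B3LYP-D3(BJ)/def2-SVP to B3LYP-D3(BJ)/def2-TZVP//B3LYP-D3(BJ)/def2-SVP raises the barrier, counted from the separated molecules, by 1.4 kcal/mol. A second basis set comes next: in electronic energy in the gas phase, the change from B3LYP-D3(BJ)/def2-SVP to B3LYP-D3(BJ)/6-31G(d)//B3LYP-D3(BJ)/def2-SVP moves the barrier, counted from the separated molecules, by 0.2 kcal/mol, which counts as about the same. That basis set stays for the following level: in electronic energy in the gas phase, the change from B3LYP-D3(BJ)/def2-SVP to B3LYP/6-31G(d)//B3LYP-D3(BJ)/def2-SVP raises the barrier, counted from the separated molecules, by 4.5 kcal/mol. The remaining level differs in both functional and basis set: in electronic energy in the gas phase, the change from B3LYP-D3(BJ)/def2-SVP to M06-2X/6-311+G(d,p)//B3LYP-D3(BJ)/def2-SVP raises the barrier, counted from the separated molecules, by 12.5 kcal/mol.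

Now the barriers themselves, in the same order of levels. The computed series opens with a barrier of 4.3 kcal/mol in electronic energy above the separated molecules at B3LYP-D3(BJ)/def2-SVP in the gas phase. Beside it stands a barrier of 5.7 kcal/mol in electronic energy above the separated molecules at B3LYP-D3(BJ)/def2-TZVP//B3LYP-D3(BJ)/def2-SVP in the gas phase. Next comes a barrier of 4.5 kcal/mol in electronic energy above the separated molecules at B3LYP-D3(BJ)/6-31G(d)//B3LYP-D3(BJ)/def2-SVP in the gas phase. The series continues with a barrier of 8.8 kcal/mol in electronic energy above the separated molecules at B3LYP/6-31G(d)//B3LYP-D3(BJ)/def2-SVP in the gas phase. It closes with a barrier of 16.8 kcal/mol in electronic energy above the separated molecules at M06-2X/6-311+G(d,p)//B3LYP-D3(BJ)/def2-SVP in the gas phase.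

The two ends of the path raise one further question: how much energy separates the two sides of the step? The calculation starts from a reaction energy in electronic energy between the separate, relaxed molecules of the two sides at B3LYP-D3(BJ)/def2-SVP in the gas phase that comes to -29.1 kcal/mol. Beside it stands a reaction energy in electronic energy between the separate, relaxed molecules of the two sides at B3LYP-D3(BJ)/def2-TZVP//B3LYP-D3(BJ)/def2-SVP in the gas phase that comes to -42.9 kcal/mol. Next comes a reaction energy in electronic energy between the separate, relaxed molecules of the two sides at B3LYP-D3(BJ)/6-31G(d)//B3LYP-D3(BJ)/def2-SVP in the gas phase that comes to -29.3 kcal/mol. Then there is a reaction energy in electronic energy between the separate, relaxed molecules of the two sides at B3LYP/6-31G(d)//B3LYP-D3(BJ)/def2-SVP in the gas phase that comes to -28.2 kcal/mol. The series closes with a reaction energy in electronic energy between the separate, relaxed molecules of the two sides at M06-2X/6-311+G(d,p)//B3LYP-D3(BJ)/def2-SVP in the gas phase that comes to -32.0 kcal/mol. Outside that comparison, for steps of this kind the more reliable ωB97M-V/def2-TZVP puts the reaction energy about 10 kcal/mol lower than M06-2X/6-311+G(d,p) does, which would make it about -42 kcal/mol for this step. ωB97M-V/def2-TZVP also gives this step a barrier of 16.0 kcal/mol, though there it is not clearly the better level.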